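What sits at the reacting atoms can be read from the drawing of the whole step: `[CH:6]#[N+:3][CH2-:7].C[Si](C)(C)C[C:9]#[CH:2]>>C[Si](C)(C)C[C:9]1=[CH:2][CH:6]=[N:3][CH2:7]1`. As drawn, from left to right, this step is a 1,3-dipolar cycloaddition of a nitrile ylide to an alkyne. In the nitrile ylide `[CH:6]#[N+:3][CH2-:7]`, C6 is a terminal carbon that bears one hydrogen and is joined by a triple bond to N3, which carries the formal positive charge. N3 is joined by a single bond to C7, a methylene carbon with the formal negative charge. The alkyne `C[Si](C)(C)C[C:9]#[CH:2]` has its triple bond between C2 and C9. C2 is the terminal carbon and bears one hydrogen, while C9 bears a methylene group that links it to a silicon atom with three methyl groups. Two bonds form: C6-C2 forms between the methine end of the ylide and the terminal alkyne carbon, and C7-C9 forms between the methylene end and the substituted alkyne carbon. New in the product `C[Si](C)(C)C[C:9]1=[CH:2][CH:6]=[N:3][CH2:7]1` is a neutral five-membered ring of C9, C2, C6, N3 and C7. C2-C9 is a double bond in this ring, and N3 bears a double bond to carbon and no formal charge. Counted from the separated molecules: electronic energies, gas phase, geometries from B3LYP-D3(BJ)/def2-SVP throughout. This step's barrier is 8.2 kcal/mol at B3LYP-D3(BJ)/def2-SVP and 9.8 kcal/mol at B3LYP-D3(BJ)/def2-TZVP: it moves by +1.6 kcal/mol. Computed alike, 415 steps of its class show a median move of +1.6 kcal/mol; eight of ten are found in the span from +1.3 kcal/mol to +2.2 kcal/mol: this step lies inside that span. For a next step of this class computed alike, add the class's median to its barrier at B3LYP-D3(BJ)/def2-SVP and allow 0.6 kcal/mol either way for the barrier at B3LYP-D3(BJ)/def2-TZVP: eight of ten or more of the counted steps lay inside. Taken as it is, this step's barrier at B3LYP-D3(BJ)/def2-SVP misses the one at B3LYP-D3(BJ)/def2-TZVP by 1.6 kcal/mol; the sum with the median is 9.8 kcal/mol, 0.0 kcal/mol the distance left: within the allowance. This step belongs to the 415 steps counted.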